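The first molecule, `C[N-:5][N+:6]#[C:9]C(F)(F)F`, is a chain of three reacting atoms. N5 carries a methyl group and a formal negative charge, N6 in the middle carries a formal positive charge, and C9 carries a trifluoromethyl group. The second molecule, `N#C/[CH:3]=[CH:8]/C#N`, has a cyano group on each of C3 and C8, placed trans across the double bond.

Which bonds must change to reach `C[N:5]1[N:6]=[C:9](C(F)(F)F)[C@H:3](C#N)[C@H:8]1C#N`? C9-C3 forms and N5-C8 forms, and the product holds a ring of five atoms. The triple bond drawn for C9-N6 becomes a double bond in the drawing, and C3-C8 drops to a single bond.

How high should the climb be? The forecaster reasoned that the trifluoromethyl group and the cyano groups leave both molecules poor in electrons, and that this would weaken the usual pairing of a filled orbital with an empty one. The forecaster thought that such a mismatch should push the barrier up. It reasoned that the three-atom chain should nevertheless be very reactive and cheap to distort, so a middling height was expected.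

What should the ring closure release? The forecaster argued that two pi bonds would be traded for two sigma bonds, and that the charge-separated bonding would be relieved as well. It expected a strongly negative reaction energy, and it thought that the substituents would change this hardly at all.

A convention comes before any energy: energies are given in electronic energy at ωB97M-V/def2-TZVP//B3LYP-D3(BJ)/def2-SVP in the gas phase, unless something else is named, and a barrier is counted from the separated molecules. For the saddle point the calculation finds a 3.6 kcal/mol barrier in electronic energy above the separated molecules at ωB97M-V/def2-TZVP//B3LYP-D3(BJ)/def2-SVP in the gas phase. On the height of the climb, the blind forecast of 12.0 kcal/mol for the barrier in electronic energy above the separated molecules at ωB97M-V/def2-TZVP//B3LYP-D3(BJ)/def2-SVP in the gas phase lies 8.4 kcal/mol over the calculated value.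

For the whole step, the optimised structures yield a -66.0 kcal/mol reaction energy in electronic energy between the separate, relaxed molecules of the two sides at ωB97M-V/def2-TZVP//B3LYP-D3(BJ)/def2-SVP in the gas phase. The blind forecast of -52.0 kcal/mol for the reaction energy in electronic energy between the separate, relaxed molecules of the two sides at ωB97M-V/def2-TZVP//B3LYP-D3(BJ)/def2-SVP in the gas phase lies 14.0 kcal/mol over the calculated value.

What does the same saddle point cost in the other kinds of energy? For the vibrational ground level, going from electronic energy to electronic energy with zero-point energy at B3LYP-D3(BJ)/def2-SVP in the gas phase moves the barrier, counted from the separated molecules, by 0.9 kcal/mol, which counts as about the same. The enthalpy of activation is the heat content of the saddle point minus that of the starting molecules, thermal terms included. In this system, going from electronic energy to enthalpy at B3LYP-D3(BJ)/def2-SVP in the gas phase moves the barrier, counted from the separated molecules, by 0.5 kcal/mol, which counts as about the same.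

Then comes the free energy, where going from electronic energy to free energy (harmonic, 1 atm) at B3LYP-D3(BJ)/def2-SVP in the gas phase raises the barrier, counted from the separated molecules, by 13.1 kcal/mol. This leaves a 16.6 kcal/mol barrier in free energy (harmonic, 1 atm) above the separated molecules at ωB97M-V/def2-TZVP//B3LYP-D3(BJ)/def2-SVP in the gas phase.

How are the low modes treated? With the other treatment the result is a 17.5 kcal/mol barrier in free energy (low modes after Grimme, 1 atm) above the separated molecules at ωB97M-V/def2-TZVP//B3LYP-D3(BJ)/def2-SVP in the gas phase.

Which standard state is meant? Changing it while keeping that treatment yields a 15.6 kcal/mol barrier in free energy (low modes after Grimme, 1 M) above the separated molecules at ωB97M-V/def2-TZVP//B3LYP-D3(BJ)/def2-SVP in the gas phase.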